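Which bonds have to be made and broken in `COC[CH:9]([OH:5])[CH2:7]C>>COC[CH:9]=[O:5].C[CH3:7]`? They are C7-H5, O5-H5 and C9-C7. A carbon-hydrogen bond forms, a carbon-carbon bond breaks, a hydrogen-oxygen bond breaks and a carbon-oxygen single bond becomes a double bond: this pattern the step shares with the other members of its class, steps that start from one molecule, all from two public data sets, all recomputed at one level. Membership goes by the changing bonds and by which of them share an atom, not by what else the molecule bears; the largest member has 10 non-hydrogen atoms.

What do you have on the left? You have one neutral molecule, `C[CH2:7][CH:9]([OH:5])COC`, an open chain with a secondary alcohol in it. Look at C9: it carries the hydroxyl oxygen O5, one hydrogen, a methoxymethyl group and C7. And what does C7 carry? It is a methylene carbon with two hydrogens and a methyl group, bonded to C9. H5 is the hydroxyl hydrogen, bonded to O5. Where does H5 go? It goes to C7: the C7-H5 bond forms and the O5-H5 bond breaks. The C9-C7 bond breaks in the same step, and C9-O5 rises to a double bond. What do you get on the right? You get two molecules. One is the aldehyde `COC[CH:9]=[O:5]`, whose C9 now bears a double bond to O5. The other is ethane, `C[CH3:7]`, whose C7 now bears the former H5 as its third hydrogen. And the saddle point? There the reacting atoms C7, C9, O5 and H5 form a ring of four atoms.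

In this class one molecule passes through the saddle point; level, geometries and harmonic frequencies: B3LYP-D3(BJ)/def2-SVP, gas phase; both barriers count from the minimum at the reactant end of the path. The zero-point energy is the vibrational energy left at absolute zero; the saddle point's share less the starting point's is added to the electronic barrier. The electronic barrier of this step, 86.1 kcal/mol, becomes 81.0 kcal/mol with zero-point energy: the correction amounts to -5.1 kcal/mol. 191 steps counted for the class: a median correction of -4.9 kcal/mol, four in five between -5.7 kcal/mol and -3.9 kcal/mol; this step's correction lies inside that range. Taking 4.9 kcal/mol off the electronic barrier of each of these steps gave the one with zero-point energy to within 1.0 kcal/mol in at least four cases in five: the margin to keep. Applied here the rule yields 81.2 kcal/mol, the calculation 81.0 kcal/mol; that leaves 0.2 kcal/mol, which is inside the margin.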